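`CC[C:8](=[O:4])[C@@:1](O)([O-:9])[CH:2]1OCCO1`

Start with what the drawing can vouch for. C8 is a carbonyl carbon: it holds O4 by a double bond and carries an ethyl group. Its neighbour C1 carries a hydroxyl group and O9, which bears the negative charge. C1 is also bonded to C2, a ring carbon joined to both ring oxygens. That ring has five members, two of them oxygen atoms. The whole change, as drawn, is this: `CC[C:8](=[O:4])[C@@:1](O)([O-:9])[CH:2]1OCCO1>>CC[C@:8]([O-:4])([C:1](O)=[O:9])[CH:2]1OCCO1`.

The step drawn here, read from left to right, is a 1,2-shift of a carbon group in the hydroxide adduct of an aliphatic 1,2-diketone, the migration step of the benzilic acid rearrangement.

The drawing settles which bonds are involved. C2-C8 forms and C1-C2 breaks. O9-C1 rises to a double bond, and C8-O4 drops to a single bond. What the drawing cannot settle is the height of the climb. A sceptic also has to ask what that height means: which kind of energy is quoted, and from which minimum is it counted? A convention is needed before any number can be trusted: unless something else is named, an energy here is an electronic energy at ωB97M-V/def2-TZVP on geometries from B3LYP-D3(BJ)/ma-def2-SVP (with p functions on hydrogen) in a conductor-like polarizable continuum model of water, and a barrier is counted from the reactant at its lowest located minimum; the geometries were optimised in that medium too.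

In bare electronic energy, the saddle point stands at a barrier in electronic energy above the reactant at its lowest located minimum at ωB97M-V/def2-TZVP//B3LYP-D3(BJ)/ma-def2-SVP (with p functions on hydrogen) in a conductor-like polarizable continuum model of water that comes to 25.9 kcal/mol. Does the vibrational ground state change that figure? With zero-point energy included, the calculation has a barrier in electronic energy with zero-point energy above the reactant at its lowest located minimum at ωB97M-V/def2-TZVP//B3LYP-D3(BJ)/ma-def2-SVP (with p functions on hydrogen) in a conductor-like polarizable continuum model of water that comes to 25.0 kcal/mol. What about enthalpy? Here the step carries a barrier in enthalpy above the reactant at its lowest located minimum at ωB97M-V/def2-TZVP//B3LYP-D3(BJ)/ma-def2-SVP (with p functions on hydrogen) in a conductor-like polarizable continuum model of water that comes to 24.8 kcal/mol. Free energy is the next question, and the harmonic treatment yields a barrier in free energy (harmonic, 1 atm) above the reactant at its lowest located minimum at ωB97M-V/def2-TZVP//B3LYP-D3(BJ)/ma-def2-SVP (with p functions on hydrogen) in a conductor-like polarizable continuum model of water that comes to 25.3 kcal/mol.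

How are the softest vibrations handled? The treatment of low modes after Grimme places the entropy of each vibration between that of a harmonic oscillator and that of a free rotor, closer to the rotor the softer the vibration, while zero-point energy and enthalpy stay harmonic. With that treatment, the step carries a barrier in free energy (low modes after Grimme, 1 atm) above the reactant at its lowest located minimum at ωB97M-V/def2-TZVP//B3LYP-D3(BJ)/ma-def2-SVP (with p functions on hydrogen) in a conductor-like polarizable continuum model of water that comes to 25.1 kcal/mol.

Does the standard state touch the number? The harmonic treatment now yields a barrier in free energy (harmonic, 1 M) above the reactant at its lowest located minimum at ωB97M-V/def2-TZVP//B3LYP-D3(BJ)/ma-def2-SVP (with p functions on hydrogen) in a conductor-like polarizable continuum model of water that comes to 25.3 kcal/mol. The treatment after Grimme yields a barrier in free energy (low modes after Grimme, 1 M) above the reactant at its lowest located minimum at ωB97M-V/def2-TZVP//B3LYP-D3(BJ)/ma-def2-SVP (with p functions on hydrogen) in a conductor-like polarizable continuum model of water that comes to 25.1 kcal/mol.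

One doubt remains: from where is all this counted? Every number so far starts at the zero named in the convention. The path has a starting point of its own, and from that minimum the calculation reports a barrier in electronic energy above the minimum at the reactant end of the path at ωB97M-V/def2-TZVP//B3LYP-D3(BJ)/ma-def2-SVP (with p functions on hydrogen) in a conductor-like polarizable continuum model of water that comes to 23.6 kcal/mol.

Where does the step lead? The path ends with a reaction energy of -5.5 kcal/mol in electronic energy between the minima at the two ends of the path at ωB97M-V/def2-TZVP//B3LYP-D3(BJ)/ma-def2-SVP (with p functions on hydrogen) in a conductor-like polarizable continuum model of water. The step also shows a reaction energy of -4.6 kcal/mol in electronic energy between the minima at the two ends of the path at B3LYP-D3(BJ)/ma-def2-SVP (with p functions on hydrogen) in a conductor-like polarizable continuum model of water.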